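Two ring substituents stand at the reacting atoms of the reaction as drawn, `Fc1ccccc1[C:7]#[N+:3][S-:5].c1cc([C:1]#[CH:9])co1>>Fc1ccccc1-[c:7]1[n:3][s:5][cH:9][c:1]1-c1ccoc1`. In the nitrile sulfide `Fc1ccccc1[C:7]#[N+:3][S-:5]`, C7 carries a phenyl ring with a fluorine atom on the ring carbon beside the point of attachment. In the alkyne `[CH:9]#[C:1]c1ccoc1`, C1 carries a furan ring, joined through a ring carbon that is not bonded to the ring oxygen. The other alkyne carbon, C9, carries a single hydrogen, so this is a terminal alkyne. N3 and S5 carry no substituent: N3 stands between C7 and S5 with a formal positive charge, and S5 is the end atom of the chain with a formal negative charge. The step drawn here, read from left to right, is a 1,3-dipolar cycloaddition of a nitrile sulfide to an alkyne.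

The nitrile sulfide brings the three atoms C7, N3 and S5 to the step, and the alkyne brings the two atoms C1 and C9. Two bonds form, and each joins an end of the one molecule to an end of the other. C7-C1 forms between the nitrile carbon and the alkyne carbon that bears the furan ring. S5-C9 forms between the sulfur and the alkyne carbon that bears the hydrogen. These two new bonds close a ring that runs C7, N3, S5, C9, C1 and back to C7. The product `Fc1ccccc1-[c:7]1[n:3][s:5][cH:9][c:1]1-c1ccoc1` has a five-membered isothiazole ring. No bond between the labelled atoms breaks in this step. C7-N3 is drawn as a triple bond in the nitrile sulfide and as a bond of the new ring in the product. C1-C9 is likewise drawn as a triple bond in the alkyne and as a bond of the new ring in the product. In the product the fluorophenyl ring stands on C7, between N3 and C1 of the new ring. The furan ring stands on C1, between C7 and C9, so the two substituent rings sit on neighbouring ring atoms. The hydrogen stays on C9, which is now bonded to S5. The fluorine atom and the furan oxygen stand outside the bonds that change.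

A bond's progress is the share made of its change in Wiberg bond order from end to end of the path; the energies, electronic, in the gas phase, at B3LYP-D3(BJ)/def2-SVP, count from the complex of the two partners. This step's barrier is 15.5 kcal/mol and its reaction energy -67.5 kcal/mol. At the saddle point C7-C1 measures 2.39 Å (bond order 0.21) and S5-C9 measures 2.52 Å (bond order 0.32). There the two forming bonds have come 22% of their way on the mean; in its class, 205 steps computed alike, the median is 18% and eight of ten lie between 16% and 20%: this step lies over the upper end of that span. Up to a reaction energy of -75.4 kcal/mol, their median, these steps make up the more downhill half, with saddle points at a median of 17%; the other half at 19%: in this class the bonds have come less far at the saddle points of the more downhill steps; this step is of the less downhill half. Its class beside two others computed alike, in the order of their median reaction energies; each gives that median and the median of how far the bonds have come at the saddle points: this step's class, 205 steps: -75.4 kcal/mol, 18%; a transfer of two hydrogens from an amine borane to a carbonyl group, 97 steps: -15.3 kcal/mol, 38%; a loss of dihydrogen from a five-membered ring (a 1,4-elimination across the ring), 128 steps: +10.1 kcal/mol, 47%. This step's reaction energy is better taken from ωB97M-V/def2-TZVP, which on the same geometries gives -77.7 kcal/mol. At ωB97M-V/def2-TZVP the median reaction energy for this step's class would be about -83 kcal/mol in place of -75.4 kcal/mol.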